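`CC[N:4]=[N+:1]=[N-:5].FC(F)(F)OC[C:3]#[CH:6]>>CC[n:4]1[n:1][n:5][c:3](COC(F)(F)F)[cH:6]1`

`CC[N:4]=[N+:1]=[N-:5].c1coc(C[C:3]#[CH:6])n1>>CC[n:4]1[n:1][n:5][c:3](Cc2ncco2)[cH:6]1`

The two reactions drawn here belong to one class: read from left to right, each is a 1,3-dipolar cycloaddition of an azide to an alkyne.

The trifluoromethoxy member and the oxazol-2-yl member share one partner, ethyl azide, whose chain of three nitrogens runs from N4, which carries the ethyl group, through the central N1 to the terminal N5. Each member also has a terminal alkyne, in which C6 bears a hydrogen and C3 bears a methylene carbon. In both members, two bonds form: N4-C6 and N5-C3. No bond breaks as drawn: N4-N1, N1-N5 and C6-C3 remain as bonds of the ring in the product. The one group that is changed stands on the methylene carbon. In the trifluoromethoxy member it is a trifluoromethoxy group, attached through its oxygen; in the oxazol-2-yl member it is an oxazole ring of five atoms, attached through the carbon between its oxygen and its nitrogen. The methylene carbon separates this group from C3, and the group is bonded to no reacting atom. Each product is a triazole whose five ring atoms are N4, N1, N5, C3 and C6, with the ethyl group on N4, a hydrogen on C6, and the methylene carbon with its group on C3.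

A barrier means, for both members, the height above the separated molecules; no structure is optimised anew for either level: the geometries are those of B3LYP-D3(BJ)/def2-SVP; the numbers compared are electronic energies in the gas phase; which barrier is the lower is said only for gaps over 1.0 kcal/mol.

At B3LYP-D3(BJ)/def2-SVP, the trifluoromethoxy member has a barrier of 11.1 kcal/mol and the oxazol-2-yl member one of 13.4 kcal/mol; between the two lies a gap of 2.3 kcal/mol, the trifluoromethoxy member being the lower.

The trifluoromethoxy member's barrier stands at 14.8 kcal/mol and the oxazol-2-yl member's at 17.0 kcal/mol at B3LYP-D3(BJ)/def2-TZVP, a gap of 2.2 kcal/mol with the trifluoromethoxy member as the lower.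

The barriers move by +3.7 kcal/mol for the trifluoromethoxy member and by +3.6 kcal/mol for the oxazol-2-yl member between B3LYP-D3(BJ)/def2-SVP and B3LYP-D3(BJ)/def2-TZVP; the gap, the oxazol-2-yl member's barrier less the trifluoromethoxy member's, goes from +2.3 kcal/mol to +2.2 kcal/mol: a move of 0.1 kcal/mol.

Among 510 counted pairs that 385 reactions of the class form, 3.9 kcal/mol is the median size of a barrier's move and 0.3 kcal/mol that of a gap's; eight of ten gaps move by 0.7 kcal/mol or less; the order that is called at B3LYP-D3(BJ)/def2-SVP, in 267 pairs, stands at B3LYP-D3(BJ)/def2-TZVP in 217, is turned round in 1 and is too close to call in 49; the count takes in this pair too.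

Should a further pair of this class come up, the gap at B3LYP-D3(BJ)/def2-SVP carries over to B3LYP-D3(BJ)/def2-TZVP as it is, within 0.7 kcal/mol in eight cases of ten; against a gap's 0.3 kcal/mol, a barrier's own median move is 3.9 kcal/mol: twice as much or more; how true either level is lies outside these numbers.

Here the gap moves by 0.1 kcal/mol, which is within the allowance of 0.7 kcal/mol; the trifluoromethoxy member has the lower barrier at B3LYP-D3(BJ)/def2-SVP and at B3LYP-D3(BJ)/def2-TZVP alike: the order holds.

How often such an estimate holds was counted on some computed cases of the class; for further cases it may hold less often.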